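What barrier and what reaction energy does each level of theory give for the step below, and by how much does each barrier differ from the one at the level of the geometry?

In `CN(C)C(=O)[CH:1]=[N+:4]=[N-:3].C[C:6]#[C:8]C=O>>CN(C)C(=O)[C@H:1]1[N:4]=[N:3][C:8](C=O)=[C:6]1C`, C1 of the diazo compound carries a dimethylamide group and one hydrogen and is bonded to N4, and N3 stands at the end of the nitrogen chain. In the partner, C6 carries a methyl group and C8 carries an aldehyde group. Two bonds form, C1-C6 and N3-C8, and a ring of five atoms closes, made up of C1, N4, N3, C8 and C6. C1-N4 drops to a single bond. C6-C8 is a triple bond on the left and a double bond on the right.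

The step drawn here, read from left to right, is a 1,3-dipolar cycloaddition of a diazo compound to an alkyne.

The saddle point, where the reacting atoms form a ring of five atoms, and the minima on both sides were optimised at B3LYP-D3(BJ)/def2-SVP in gas phase. Every other level here is a single point on those structures. Two questions are open. How high is the barrier at the geometry's own level? And what does each other level make of the same structures?

Energies are given in electronic energy at B3LYP-D3(BJ)/def2-SVP in the gas phase and a barrier is counted from the separated molecules, unless something else is named. The calculation gives the step an 11.3 kcal/mol barrier above the separated molecules, in electronic energy at B3LYP-D3(BJ)/def2-SVP in the gas phase. Between the two sides lies a -53.0 kcal/mol reaction energy between the separate, relaxed molecules of the two sides, in electronic energy at B3LYP-D3(BJ)/def2-SVP in the gas phase.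

Keeping the basis set, take PBE0-D3(BJ)/def2-SVP. The step now has a 10.6 kcal/mol barrier above the separated molecules, in electronic energy at PBE0-D3(BJ)/def2-SVP//B3LYP-D3(BJ)/def2-SVP in the gas phase. For the two sides this single point gives a -61.2 kcal/mol reaction energy between the separate, relaxed molecules of the two sides, in electronic energy at PBE0-D3(BJ)/def2-SVP//B3LYP-D3(BJ)/def2-SVP in the gas phase. How large is the shift? Set against B3LYP-D3(BJ)/def2-SVP, PBE0-D3(BJ)/def2-SVP//B3LYP-D3(BJ)/def2-SVP moves the barrier, counted from the separated molecules, by 0.7 kcal/mol: the two values count as about the same; both barriers are in electronic energy in the gas phase.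

The same basis set also stands in the name of ωB97X-D/def2-SVP. Here the saddle point comes out with a 15.0 kcal/mol barrier above the separated molecules, in electronic energy at ωB97X-D/def2-SVP//B3LYP-D3(BJ)/def2-SVP in the gas phase. The two sides are separated by a -58.4 kcal/mol reaction energy between the separate, relaxed molecules of the two sides, in electronic energy at ωB97X-D/def2-SVP//B3LYP-D3(BJ)/def2-SVP in the gas phase. Set against B3LYP-D3(BJ)/def2-SVP, ωB97X-D/def2-SVP//B3LYP-D3(BJ)/def2-SVP raises the barrier, counted from the separated molecules, by 3.7 kcal/mol; both barriers are in electronic energy in the gas phase.

One level remains, and its name carries a different basis set. The step has a 17.0 kcal/mol barrier above the separated molecules, in electronic energy at ωB97M-V/def2-TZVP//B3LYP-D3(BJ)/def2-SVP in the gas phase. Its two sides are separated by a -53.2 kcal/mol reaction energy between the separate, relaxed molecules of the two sides, in electronic energy at ωB97M-V/def2-TZVP//B3LYP-D3(BJ)/def2-SVP in the gas phase. Set against B3LYP-D3(BJ)/def2-SVP, ωB97M-V/def2-TZVP//B3LYP-D3(BJ)/def2-SVP raises the barrier, counted from the separated molecules, by 5.7 kcal/mol; both barriers are in electronic energy in the gas phase.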